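Which bonds change in the step `COC(OC)/[CH:2]=[CH:9]/[CH2:8][N:1]=[N+:3]=[N-:7]>>COC(OC)[C@H:2]([CH:9]=[CH2:8])[N:7]=[N+:3]=[N-:1]`, and what barrier does the calculation give for it, set beside the other steps of its class?

The bond N7-C2 has to be made and the bond N1-C8 has to be broken. The step drawn here, read from left to right, is a [3,3]-sigmatropic shift of an allylic azide (Winstein rearrangement).

The reactant is an open-chain molecule with no ring. One end of its carbon chain is the acetal carbon of a dimethyl acetal, which bears two methoxy groups and one hydrogen. That carbon is bonded to C2, and C2 carries one hydrogen and a double bond to C9, drawn trans. C9 carries one hydrogen and a single bond to C8, a methylene carbon. C8 is bonded to N1 of the azide. The azide runs N1, N3, N7, with a formal positive charge on N3 and a formal negative charge on N7. The reacting atoms form one chain: N7, N3, N1, C8, C9, C2. N7 and C2 are the two ends of that chain, and the new bond joins them. N1-C8 is the bond lost at its centre. C2-C9 drops to a single bond and C8-C9 rises to a double bond. N1-N3 and N3-N7 are drawn as double bonds on both sides of the arrow.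

In the product, C2 bears the azide through N7, beside its hydrogen, the acetal carbon and C9, and it is drawn as a stereocentre of one configuration. C9 and C8 now form a vinyl group with C8 as its methylene end, and the formal negative charge of the azide stands on N1.

Electronic energies in the gas phase, barriers from the reactant at its lowest located minimum; both levels on geometries from B3LYP-D3(BJ)/def2-SVP. At B3LYP-D3(BJ)/def2-SVP this step's barrier is 24.4 kcal/mol, at B3LYP-D3(BJ)/def2-TZVP 22.8 kcal/mol: a move by -1.6 kcal/mol. The 46 steps of its class computed alike show -2.2 kcal/mol in the median for that change, eight of ten between -2.6 kcal/mol and -1.6 kcal/mol: this step lies at the upper edge of that span. In eight of ten or more of these steps the class's median, added to the barrier at B3LYP-D3(BJ)/def2-SVP, gave the barrier at B3LYP-D3(BJ)/def2-TZVP to within 0.6 kcal/mol: on a next step of the class computed alike allow for that much. On this step itself 24.4 kcal/mol with the median added gives 22.2 kcal/mol, 0.6 kcal/mol from the 22.8 kcal/mol at B3LYP-D3(BJ)/def2-TZVP: within that allowance; without the median added the miss is 1.6 kcal/mol; this step is itself among the 46 steps counted.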